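In the reaction `c1ccc([CH2:7]/[CH:10]=[CH:3]\[CH:8]=[CH:4]/[CH:6]=[CH2:11])nc1>>c1ccc(/[CH:7]=[CH:10]/[CH:3]=[CH:8]\[CH:4]=[CH:6]/[CH3:11])nc1`, the reacting carbon C7 is a methylene group that bears a pyridine ring, joined through the ring carbon next to the nitrogen, and an open chain of six further carbons; the other reacting carbon, C11, is the terminal methylene of that chain. As drawn, from left to right, this step is a [1,7]-sigmatropic hydrogen shift. The reactant holds three carbon-carbon double bonds in a row, alternating with single bonds: C10-C3, C8-C4 and C6-C11. C7 is saturated, and this one carbon separates the pyridine ring from the triene. Besides the ring and the chain, C7 carries two hydrogens, of which H7 is the one that moves. Each inner carbon of the chain bears one hydrogen. As drawn, C10-C3 and C8-C4 are both cis double bonds. The ring nitrogen is no reacting atom. In the step, one bond breaks and one forms: H7-C7 breaks and H7-C11 forms, so H7 passes from one end of the seven-carbon chain to the other. C7-C10, C3-C8 and C4-C6 each rise to a double bond, while C10-C3, C8-C4 and C6-C11 each drop to a single bond. New in the product are a methyl group at C11, which now bears three hydrogens, and a double bond at C7, which now bears one hydrogen, so the triene is joined directly to the pyridine ring. As drawn, C7-C10 is trans, and C3-C8 and C4-C6 are cis. Electronic energies in the gas phase, barriers from the reactant at its lowest located minimum; both levels on geometries from B3LYP-D3(BJ)/def2-SVP. This step's barrier is 19.3 kcal/mol at B3LYP/def2-SVP and 17.2 kcal/mol at B3LYP-D3(BJ)/def2-SVP: it moves by -2.1 kcal/mol. Among the 151 steps of its class computed alike the median move is -2.3 kcal/mol; between -5.0 kcal/mol and -0.9 kcal/mol lie eight of ten: this step lies inside that span. What to allow for on a next step of this class computed alike: 2.7 kcal/mol around the barrier at B3LYP/def2-SVP with the class's median added, as in eight of ten or more of these steps. For this step the sum is 17.0 kcal/mol and the barrier at B3LYP-D3(BJ)/def2-SVP 17.2 kcal/mol: 0.2 kcal/mol apart, within the allowance.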